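The first thought on seeing the structures would be to ask which atoms of the two molecules can join. The reaction as drawn is `Cl[C:2]([CH:9]=[C:8]=[O:5])=[O:3].FC[CH:1]=[O:10]>>FC[C@@H:1]1[O:3][C:2](Cl)=[CH:9][C:8](=[O:5])[O:10]1`. The step drawn here, read from left to right, is a [4+2] cycloaddition of an alpha-oxoketene with a carbonyl compound to a 1,3-dioxin-4-one. Partner A is `[O:5]=[C:8]=[CH:9][C:2](=[O:3])Cl`, which bears C2, O3, O5, C8 and C9, and partner B is `[O:10]=[CH:1]CF`, which bears C1 and O10. In partner A, C2 bears the chlorine and the doubly bonded O3, and C9 links C2 to C8, the central carbon of the ketene, which carries O5. In partner B, C1 and O10 make up the aldehyde group, and C1 also bears the fluoromethyl group. Two bonds form, O3-C1 and C8-O10. In the drawn structures C2-C9 rises to a double bond, while O3-C2, C9-C8 and C1-O10 each drop to a single bond. The product `O=C1C=C(Cl)O[C@@H](CF)O1` holds a six-membered ring.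

The forecaster reasoned that the central ketene carbon C8 would be highly electrophilic. It reasoned that the acid chloride on the same conjugated system would add to that electrophilicity. The forecaster expected the aldehyde oxygen O10 to be the natural nucleophilic end of its molecule. The forecaster concluded that C8-O10 would be largely developed at the transition state, though short of its final length. The carbonyl oxygen O3 should be only weakly nucleophilic toward the aldehyde carbon C1. The forecaster inferred that O3-C1 would still be long and only partly formed. The fluoromethyl group on C1 was thought to lower the nucleophilicity of O10 somewhat. The forecaster argued that the electrophilic ketene would keep the electronic barrier in check. It reasoned that counting free energy from separated molecules would add an entropic penalty for bringing two molecules into an ordered cyclic arrangement. The forecaster pictured a transition state central between reactants and product. The ring should be largely shaped there, but not closed.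

The path has a single stage, and its saddle point has a single imaginary frequency of 199i cm-1. The optimised structure at that point has an O3-C1 distance of 2.12 Å at the transition state: the forecast of 2.30 Å for O3-C1 came out 0.18 Å too long. The other forming bond stands at a C8-O10 distance of 1.88 Å; the forecast of 1.78 Å for C8-O10 came out 0.10 Å too short, which counts as a hit. The product end of the path has an O3-C1 distance of 1.43 Å at the product end of the path and a C8-O10 distance of 1.39 Å.

The next question concerns the electrons behind these distances. Here by bond order is meant the Wiberg bond order in the IAO basis, by charge the IAO charge, at B3LYP-D3(BJ)/def2-SVP. The saddle point carries a bond order of 0.19 for O3-C1 at the transition state and a bond order of 0.35 for C8-O10. Along the chain of partner A the calculation finds a bond order of 1.25 for C2-C9, a bond order of 1.64 for O3-C2 and a bond order of 1.39 for C9-C8. The two remaining bonds show a bond order of 1.63 for C1-O10 and a bond order of 2.01 for O5-C8. The motion across the saddle point divides in this way: O3-C1 makes up 43% of the stretching of the two forming bonds in the imaginary mode, and C8-O10 makes up 57% of the stretching of the two forming bonds in the imaginary mode. O3-C1 has made 21% of its change in bond order at the transition state, and C8-O10 has made 36% of its change in bond order. The structure has a synchronicity of 0.75 at the transition state. On average the two forming bonds stand at 28% of their change in bond order at the transition state. The blind forecast that the transition state would be central does not hold: the saddle point is early.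

Attention then passes to the orbitals of the separate molecules. Partner A has the HOMO of partner A at -7.9 eV at B3LYP-D3(BJ)/def2-SVP and the LUMO of partner A at -2.4 eV at B3LYP-D3(BJ)/def2-SVP. Partner B has the HOMO of partner B at -7.5 eV at B3LYP-D3(BJ)/def2-SVP and the LUMO of partner B at -1.3 eV at B3LYP-D3(BJ)/def2-SVP. Of the two pairings across the molecules, the gap from the HOMO of partner B to the LUMO of partner A at B3LYP-D3(BJ)/def2-SVP, 5.1 eV, is smaller than the gap from the HOMO of partner A to the LUMO of partner B at B3LYP-D3(BJ)/def2-SVP, 6.6 eV. At the saddle point, partner B has given up 0.13 e of charge at the transition state, and partner A has taken up 0.13 e of charge at the transition state.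

What remains is the energy of the step. For the energies, barriers are counted from the separated molecules; unless something else is named they are given in free energy (low modes after Grimme, 1 atm), in the gas phase, at ωB97M-V/def2-TZVP//B3LYP-D3(BJ)/def2-SVP. The first thing to ask is what it costs to bring each molecule to its geometry at the saddle point. The electronic distortion energy of partner A at B3LYP-D3(BJ)/def2-SVP in the gas phase, 17.8 kcal/mol, is larger than that of partner B, 2.8 kcal/mol. Against that cost stands an electronic interaction energy of -20.4 kcal/mol between the two distorted partners at the transition state at B3LYP-D3(BJ)/def2-SVP in the gas phase. For the step as a whole the calculation has a -3.0 kcal/mol reaction energy in free energy (low modes after Grimme, 1 atm) between the separate, relaxed molecules of the two sides at ωB97M-V/def2-TZVP//B3LYP-D3(BJ)/def2-SVP in the gas phase. Then comes the height of the climb. The barrier in free energy (low modes after Grimme, 1 atm) above the separated molecules in the gas phase, always with the saddle point and the minima on both sides as optimised at B3LYP-D3(BJ)/def2-SVP, comes to 15.9 kcal/mol at B3LYP-D3(BJ)/def2-SVP, 15.6 kcal/mol at B3LYP-D3(BJ)/6-31G(d), 20.1 kcal/mol at B3LYP-D3(BJ)/def2-TZVP, 18.3 kcal/mol at M06-2X/6-31G(d) and 20.8 kcal/mol at ωB97M-V/def2-TZVP. The blind forecast of 24.0 kcal/mol for the barrier in free energy (low modes after Grimme, 1 atm) above the separated molecules at ωB97M-V/def2-TZVP//B3LYP-D3(BJ)/def2-SVP in the gas phase came out 3.2 kcal/mol too high.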